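The bonds to be made are read off the labels of `CC/[CH:9]=[N+:1](/C)[CH2-:6].C[C:5](C)=[CH2:8]>>CC[C@H:9]1[N:1](C)[CH2:6][CH2:8][C:5]1(C)C`: C9-C5 and C6-C8. The step drawn here, read from left to right, is a 1,3-dipolar cycloaddition of an azomethine ylide to an alkene. One molecule, `CC/[CH:9]=[N+:1](/C)[CH2-:6]`, is the azomethine ylide, a chain of the three atoms C9, N1 and C6. C9 carries an ethyl group and one hydrogen and is double-bonded to N1. N1 carries a methyl group and the formal positive charge. C6 is a methylene end with the formal negative charge. The other molecule, `C[C:5](C)=[CH2:8]`, is the alkene: C5 carries two methyl groups, and C8 is a methylene end. No bond breaks outright in the drawing. C9-N1 drops to a single bond, and so does C5-C8. C9 joins the substituted alkene carbon C5, and C6 joins the methylene end C8. What is new in the product, `CC[C@H:9]1[N:1](C)[CH2:6][CH2:8][C:5]1(C)C`, is a five-membered ring of N1, C9, C5, C8 and C6, with the formal charges gone: N1 is a neutral amine nitrogen, C9 a stereocentre, C5 a carbon with four carbon neighbours, and C6 and C8 ring methylenes. The two barriers told here count from the separated molecules; in this class two molecules meet at the saddle point; all at B3LYP-D3(BJ)/def2-SVP in the gas phase, the geometries and harmonic frequencies too. No vibration is ever at rest; what all of them keep at absolute zero is the zero-point energy, and its change enters the barrier. This step's barrier goes from 2.2 kcal/mol in electronic energy to 4.7 kcal/mol with zero-point energy: by +2.5 kcal/mol. In the 170 steps counted for this class the median correction is +1.5 kcal/mol, four in five from +1.1 kcal/mol to +1.9 kcal/mol; this step's correction lies over that range. The class's lesson for a further step: electronic barrier plus 1.5 kcal/mol for the barrier with zero-point energy; a margin of 0.4 kcal/mol covered at least four in five counted steps. For this step the sum is 3.7 kcal/mol, the computed barrier 4.7 kcal/mol: a gap of 1.0 kcal/mol, outside the margin.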